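Let us put the step on the board: `C[O:5][C@H:3](C)/[C:2](C)=[C:4](\C)N>>C[O:5][C@:4](C)(N)/[C:2](C)=[CH:3]\C`. To the forecaster, this looked like a shift of the methoxy group along a three-carbon frame, with one carbon-oxygen bond traded for another across the same oxygen. We can read the drawing ourselves. On the left, O5 is bonded to C3, which also carries a methyl group and a hydrogen. C2 carries a methyl group and is double-bonded to C4, and C4 carries a methyl group and the amino group. On the right, O5 is bonded to C4. So C4-O5 forms and C3-O5 breaks, while C2-C4 drops to a single bond and C3-C2 rises to a double bond.

The forecaster reasoned that a concerted suprafacial shift would be electronically disfavored. It pictured the transition state as a tight ion pair instead, with the methoxide departing from C3 and the allyl fragment carrying positive charge. The forecaster argued that the amino group on C4 would stabilize that charge through the nitrogen lone pair, as an iminium-like cation. The methyl groups on C2, C3 and C4 should add further stabilization. The forecaster concluded that the heterolytic character would be much cheaper than in an unsubstituted allyl ether. It reasoned that no solvent would be there to support the separated charge, so the charge separation should still cost energy. From this picture the forecaster inferred a height for the barrier.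

The forecaster judged that the enamine conjugation and simple ether of the reactant would roughly balance the ordinary alkene of the product and the mutual interaction of its amino and methoxy groups. It concluded that the transition state should be central. The oxygen should stand roughly midway between C3 and C4, with both partial carbon-oxygen bonds long. The forecaster reasoned that C4-O5 would be slightly the longer of the two, since C4 would be the better stabilized cationic center.

We turn to the calculation, and we fix our ground rules: barriers are counted from the minimum at the reactant end of the path; unless something else is named they are given in electronic energy, in the gas phase, at ωB97M-V/def2-TZVP//B3LYP-D3(BJ)/def2-SVP. Across the whole step the calculation has a reaction energy of 0.2 kcal/mol in electronic energy between the minima at the two ends of the path at ωB97M-V/def2-TZVP//B3LYP-D3(BJ)/def2-SVP in the gas phase. For the height of the saddle point we have a barrier in electronic energy above the minimum at the reactant end of the path at ωB97M-V/def2-TZVP//B3LYP-D3(BJ)/def2-SVP in the gas phase that comes to 56.4 kcal/mol. The blind forecast of 33.0 kcal/mol for the barrier in electronic energy above the minimum at the reactant end of the path at ωB97M-V/def2-TZVP//B3LYP-D3(BJ)/def2-SVP in the gas phase lies 23.4 kcal/mol under the calculated value.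

Now the two carbon-oxygen bonds, beginning with the one that breaks. The path opens with C3-O5 measuring 1.43 Å at the reactant end of the path and reaches C3-O5 measuring 2.39 Å at the transition state. The forecast of 2.15 Å for C3-O5 is 0.24 Å shorter than the calculated value. Read from the other end of the path, the new bond goes from C4-O5 measuring 1.44 Å at the product end of the path to C4-O5 measuring 2.52 Å at the transition state. The forecast of 2.25 Å for C4-O5 is 0.27 Å shorter than the calculated value. Placed beside each other, C3-O5 at the transition state, 2.39 Å, is shorter than C4-O5, 2.52 Å.

To go beyond distances we need one more convention: the bond orders are of Wiberg's kind, in the IAO basis and the charges are IAO charges, at B3LYP-D3(BJ)/def2-SVP. In the carbon frame the computed saddle point has a bond order of 1.27 for C2-C4 at the transition state and a bond order of 1.54 for C3-C2. What about the charges along the way? For the oxygen we go from a charge of -0.39 e on O5 at the reactant end of the path to a charge of -0.68 e on O5 at the transition state. The path takes C3 from a charge of 0.11 e on C3 at the reactant end of the path to a charge of 0.00 e on C3 at the transition state. For C4 it runs from a charge of 0.12 e on C4 at the reactant end of the path to a charge of 0.25 e on C4 at the transition state.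

Back to the two bonds that carry the oxygen across. At the saddle point we read a bond order of 0.24 for C3-O5 alongside a bond order of 0.19 for C4-O5. C3-O5 stands at 75% of its change in bond order, while C4-O5 stands at 20% of its change in bond order. Along the path C3-O5 changes before C4-O5, and the path runs in one stage. On average the two forming and breaking bonds stand at 48% of their change in bond order at the transition state. As for the look of the saddle point, the blind forecast that the transition state would be central holds: this is a central transition state.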